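Question: for the step `C=[C:8](C[C:9](O)=[O:6])[CH:1](O)[OH:5]>>O[CH:1]=[O:5].C=[C:8]1C[C:9]1(O)[OH:6]`, how high is the barrier, how long are C9-C8 and O5-H5 at the saddle point, and which side does the saddle point look like?

The forecaster could see the drawn structures, the list of changing bonds, and the setting of the calculation. It could see no energy, no length and no bond order. The reactant `C=[C:8](C[C:9](=[O:6])O)[CH:1](O)[OH:5]` carries a carboxylic acid group and a carbon with two hydroxyl groups, both attached to one alkene carbon, the acid group through a methylene group. The products are `[O:5]=[CH:1]O` and `C=[C:8]1C[C:9]1(O)[OH:6]`, the second a three-membered ring as drawn. Between the two pictures C9-C8 forms and O6-H5 forms, while C1-C8 breaks and O5-H5 breaks. In the drawings C1-O5 rises to a double bond and C9-O6 drops to a single bond.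

The forecaster reasoned that the product side would be costly. It argued that the acid group would give up its special stabilisation and that the small ring with its outside double bond would be expensive to build. The new carbonyl group of the departing fragment was expected to repay only part of this. The forecaster thought that the barrier should lie clearly above that cost. It reasoned that C8 would have no good orbital aimed at C9, that the angle at the bridging methylene group would have to be squeezed, and that a strong carbon-carbon bond would have to be cleaved. From the costly product side the forecaster inferred that the transition state should be late. The ring-closing bond was therefore expected to be largely made, only somewhat longer than in the finished ring. The forecaster pictured the proton H5 as mostly handed over to O6, and it reasoned that this transfer would make C9 an electrophile and would prepare O5 to be the new carbonyl oxygen. O5-H5 should then be stretched to a long contact.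

The RGD1 data set reports no path followed from this saddle point at a DFT level; it assigned the saddle point to this reaction with a trained classifier. The saddle point and the energies are the set's: electronic energies at B3LYP-D3/TZVP in the gas phase, each side as the set optimised it, each molecule on its own. Ours, at B3LYP-D3(BJ)/def2-SVP on the set's geometries, are the bond orders (Wiberg, IAO basis) and the IAO charges.

At the saddle point the reacting atoms form a ring of six atoms. The ring-closing bond comes out with a C9-C8 distance of 1.84 Å at the transition state, and the forecast of 1.65 Å for C9-C8 was 0.19 Å too short. Its bond order goes with that length: the optimised structure has a C9-C8 bond order of 0.49. The carbon-carbon bond to the departing fragment shows a C1-C8 distance of 2.20 Å.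

Now the proton. Between the two oxygen atoms the geometry has an O6-H5 distance of 1.05 Å. On the side that gives the proton up, the calculation finds an O5-H5 distance of 1.42 Å; here the forecast of 1.45 Å for O5-H5 was 0.03 Å too long, which counts as a hit.

How far has each bond come in bond order? For the two carbon-carbon bonds, C9-C8 has made 51% of its change in bond order, and C1-C8 has made 65% of its change in bond order. For the two bonds to the proton, O6-H5 has made 69% of its change in bond order, and O5-H5 has made 70% of its change in bond order. Of the two forming bonds, O6-H5 is further along than C9-C8 at the transition state. Over all four, the four forming and breaking bonds have made 64% of their change in bond order on average at the transition state, with a synchronicity of 0.93 at the transition state. On the look of the saddle point: the blind forecast that the transition state would be late holds: the transition state is late.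

The energies remain. Between the two sides the data set has a reaction energy that comes to 60.1 kcal/mol. The way back has a reverse barrier of 16.9 kcal/mol above the separate products. In the forward direction the computed result is a 77.0 kcal/mol barrier above the reactant, and the blind forecast of 75.0 kcal/mol for the barrier was 2.0 kcal/mol too low, which counts as a hit.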